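A: Start from the drawings. The reactant is `C=[C:6]([C:4](C)=O)/[C:2](O)=[CH:9]\N` and the product is `C=[C:6]=[C:2](O)[CH:9](N)[C:4](C)=O`. C4, the carbon of the acetyl group, leaves C6 and ends up on C9. In bonds: C4-C9 forms, C4-C6 breaks.

B: And the carbons between them?

A: C2 is joined to both C6 and C9. In the drawings C2-C6 rises to a double bond, and C2-C9 drops to a single bond. The reacting atoms C4, C6, C2 and C9 form a ring of four atoms at the transition state. The product carries the amino group and the acetyl group on C9, and C6 stands in the middle of an allene unit.

B: Which other reactions change the same bonds?

A: There is a card for that question.

What makes these reactions one class: C4-C9 forms, C4-C6 breaks, and C2-C6 and C2-C9 change their bond order; one reactant molecule; the RGD1 data set, computed anew at B3LYP-D3(BJ)/def2-SVP. Nothing else is shared by rule. The numbers of the class are counted over 55 of the reactions of this class from the RGD1 data set that we have computed anew, each with a path of our own that joins its two ends.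

B: Before you quote an energy, what is the convention?

A: For what comes next, the level is ωB97M-V/def2-TZVP//B3LYP-D3(BJ)/def2-SVP in the gas phase and the energies are given in electronic energy, unless something else is named; a barrier is counted from the minimum at the reactant end of the path.

B: Then how high do these barriers lie?

A: The anchor is a median barrier of the class of 66.0 kcal/mol in electronic energy above the minimum at the reactant end of the path. Toward the bottom of the spread the count gives a 10th-percentile barrier of the class of 47.8 kcal/mol.

B: And what do the ends of the paths look like in energy?

A: Over the same set there is a median reaction energy of the class of 6.2 kcal/mol in electronic energy.

B: Now apply that to our molecule, with nothing yet done for it. What does the card say, and how far off was it?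

A: For this case, the class card's estimate of 65.7 kcal/mol for the barrier in electronic energy above the minimum at the reactant end of the path at ωB97M-V/def2-TZVP//B3LYP-D3(BJ)/def2-SVP in the gas phase, made without this reaction, came out 1.5 kcal/mol too low.

B: One miss tells me nothing about the method. How does the card do over its own set?

A: The test over the counted reactions yields a mean absolute error of 13.1 kcal/mol for the card's own estimate of the barrier in electronic energy (the median of the other members), each member left out in turn.

B: Give me the case's own numbers plainly.

A: The path for this acetyl shift has a barrier of 67.2 kcal/mol in electronic energy above the minimum at the reactant end of the path at ωB97M-V/def2-TZVP//B3LYP-D3(BJ)/def2-SVP in the gas phase. From end to end it shows a reaction energy of 15.8 kcal/mol in electronic energy between the minima at the two ends of the path at ωB97M-V/def2-TZVP//B3LYP-D3(BJ)/def2-SVP in the gas phase.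

B: On to geometry. How wide is the spread of the breaking bond in the set?

A: It runs between a 10th-percentile C4-C6 length of 1.76 Å at the transition states of the class and a 90th-percentile C4-C6 length of 2.33 Å. For the forming bond there is a 90th-percentile C4-C9 length of 2.38 Å.

B: What did the card estimate for our two bonds?

A: For the forming bond, the class card's estimate of 1.98 Å for C4-C9 at the transition state, made without this reaction, came out 0.18 Å too long. For the breaking bond, the class card's estimate of 1.96 Å for C4-C6 at the transition state, made without this reaction, came out 0.17 Å too long.

B: So how do the two distances stand beside one another at this saddle point?

A: In the optimised structure, C4-C9 at the transition state, 1.80 Å, and C4-C6, 1.79 Å, are about the same.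

B: Where on the path does that place it?

A: By the calculation, the saddle point is central.

B: Lengths are one yardstick. If you judge progress by bond order, say what you mean by it.

A: Here by bond order is meant the Wiberg bond order in the IAO basis, at B3LYP-D3(BJ)/def2-SVP.

B: And which of the two bonds has come further by that yardstick?

A: On that count, C4-C9 is further along than C4-C6 at the transition state.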